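The forecaster's first thought on seeing the structures would be for the hydrogens on the left of the arrow, which ones could move and where to. We write the step on the board: `CCC[NH2+:4][BH3-:8].C[C:9](c1ncco1)=[O:3]>>CCC[NH:4][BH2:8].C[C@@H:9](c1ncco1)[OH:3]`. As drawn, from left to right, this step is a transfer of two hydrogens from an amine borane to a carbonyl group. Partner A is `[BH3-:8][NH2+:4]CCC`, which bears H8, H4, N4 and B8, and partner B is `C[C:9](=[O:3])c1ncco1`, which bears O3 and C9. On partner A, N4 carries H4 and the propyl chain, and B8 carries H8. On partner B, C9 carries the methyl group, the oxazole ring and O3. Across the arrow, H8-C9 and H4-O3 form, while H4-N4 and B8-H8 break.

The forecaster pictured hydride and proton moving in one event through a cycle of B8, H8, C9, O3, H4 and N4. It reasoned that the propyl chain on N4 would make the hydride a little richer and the proton a little less acidic, with the two effects roughly cancelling. The forecaster judged that the oxazole ring should pull density from C9 and make it a good hydride acceptor. It argued that the methyl group on C9 should slightly retard attack, and that a ketone carbon would accept hydride less readily than an aldehyde carbon. The forecaster concluded that the pull of the ring should win back part of that cost. Next the forecaster reasoned that the boron-hydrogen bond should be weak and polarized toward hydrogen, so H8 would travel a good way toward C9 by the saddle point. The forecaster thought that the H4-N4 bond would be stiff and that O3 would only be turning basic as the hydride arrived, so H4 should stay close to N4. It concluded that these two motions together should put the transition state near the middle of the path.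

Now we turn to the calculation, and to the frontier orbitals of the two partners. The board gets the HOMO of partner A at -7.3 eV at B3LYP-D3(BJ)/def2-SVP and the LUMO of partner B at -2.0 eV at B3LYP-D3(BJ)/def2-SVP. The gap from the HOMO of partner A to the LUMO of partner B at B3LYP-D3(BJ)/def2-SVP, 5.3 eV, is smaller than the gap from the HOMO of partner B to the LUMO of partner A at B3LYP-D3(BJ)/def2-SVP, 7.7 eV. Next comes the saddle point itself, with a single imaginary frequency of 844i cm-1. Along the path the bonds change in one stage. We can also watch the atoms in that mode. Of the stretching of the four forming and breaking bonds in the imaginary mode, H8-C9 makes up 32%, and of the stretching of the four forming and breaking bonds in the imaginary mode, B8-H8 makes up 15%.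

The setting, unless another is named: electronic energy, ωB97M-V/def2-TZVP//B3LYP-D3(BJ)/def2-SVP, the gas phase, with a barrier measured from the separated molecules. How high is the climb? Over the whole step the calculation gives a reaction energy of -20.4 kcal/mol at ωB97M-V/def2-TZVP//B3LYP-D3(BJ)/def2-SVP in the gas phase, in electronic energy, between the separate, relaxed molecules of the two sides. The climb to the saddle point comes out as a 7.4 kcal/mol barrier at ωB97M-V/def2-TZVP//B3LYP-D3(BJ)/def2-SVP in the gas phase, in electronic energy, above the separated molecules. The blind forecast of 24.0 kcal/mol for the barrier in electronic energy above the separated molecules at ωB97M-V/def2-TZVP//B3LYP-D3(BJ)/def2-SVP in the gas phase turned out 16.6 kcal/mol too high.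

We start the lengths at C9. The path closes with H8-C9 at 1.11 Å at the product end of the path, and the transition state has H8-C9 at 1.37 Å at the transition state. The forecast of 1.48 Å for H8-C9 turned out 0.11 Å too long. At N4 the path opens with H4-N4 at 1.03 Å at the reactant end of the path, and the transition state has H4-N4 at 1.17 Å at the transition state. The forecast of 1.12 Å for H4-N4 turned out 0.05 Å too short, which counts as a hit. The remaining two distances on the board are H4-O3 at 1.32 Å and B8-H8 at 1.39 Å.

By bond order is meant the Wiberg bond order in the IAO basis, by charge the IAO charge, at B3LYP-D3(BJ)/def2-SVP. Charge shifts along the way. Boron shows B8 with a charge of -0.36 e at the reactant end of the path and then B8 with a charge of -0.16 e at the transition state. Oxygen shows O3 with a charge of -0.42 e at the reactant end of the path and then O3 with a charge of -0.55 e at the transition state. We write the bond orders of the moving bonds in two pairs. The bond order of H8-C9 at the transition state, 0.44, is larger than that of H4-O3, 0.33, and the bond order of B8-H8 at the transition state, 0.48, is smaller than that of H4-N4, 0.56. Two other bonds belong on the board, and the transition state carries C9-O3 with a bond order of 1.31 at the transition state and B8-N4 with a bond order of 0.93.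

How far has each bond come? For H8, H8-C9 has made 48% of its change in bond order, and B8-H8 has made 51% of its change in bond order. For H4, H4-O3 has made 36% of its change in bond order, and H4-N4 has made 34% of its change in bond order. B8-H8 and H8-C9 are about equally far along at the transition state, and at the transition state, H4-O3 and H4-N4 are about equally far along. At the transition state, H4-N4 is less advanced than B8-H8. The four forming and breaking bonds have made 42% of their change in bond order on average at the transition state.

Now the position of the saddle point along the path. The blind forecast that the transition state would be central holds: the transition state is central.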